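`CO[CH:1]=[C:9]=O.CC(C)[C:2](C)=[C:3]=O`

Both reactions start from a ketene that carries one hydrogen and one further group on its terminal carbon, C1, and both join it to the same second ketene, `C[C:2](=[C:3]=O)C(C)C`. The terminal carbon of that second ketene, C2, bears a methyl and an isopropyl group. The group on C1 is methoxy in `CO[CH:1]=[C:9]=O` and chloro in `O=[C:9]=[CH:1]Cl`, and nothing else differs. The varied group thus stands directly on an atom that gains a bond, and next to C9, the central carbon of its own ketene, which gains a bond as well. C1-C3 forms and C9-C2 forms, with C3 the central carbon of the second ketene. C1-C9 drops to a single bond and C2-C3 drops to a single bond. The drawn product is a four-membered ring with two carbonyl groups. In it, C1 keeps its hydrogen and the varied group, while C2 keeps its methyl and isopropyl groups.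

The forecaster reasoned that chlorine on C1 would act mainly through its inductive pull and would make C9 a better electrophile by draining electron density from the cumulated system. It reasoned that back-donation from chlorine should offer little compensation. A methoxy group was thought to do the opposite, and the forecaster mistakenly held that its oxygen lone pair should conjugate with the double bond and stabilise the isolated ketene, whereas such a donor on the terminal carbon destabilises a ketene. The forecaster argued that these supposed effects would make the methoxy ketene a poorer electrophile toward the second ketene. The forecaster concluded that the chloro member would have the clearly lower barrier, and it guessed a size for the gap.

What follows is electronic energy at ωB97M-V/def2-TZVP on geometries from B3LYP-D3(BJ)/def2-SVP in the gas phase wherever nothing else is named, with each barrier counted from the separated molecules. The blind forecast that the chloro member would have the lower barrier does not hold: the barrier in electronic energy above the separated molecules at ωB97M-V/def2-TZVP//B3LYP-D3(BJ)/def2-SVP in the gas phase for the chloro member, 22.8 kcal/mol, is higher than that for the methoxy member, 18.5 kcal/mol. On the size of the gap, the blind forecast of 4.0 kcal/mol for the gap by which the chloro member would lie below the other, both barriers taken in electronic energy above the separated molecules at ωB97M-V/def2-TZVP//B3LYP-D3(BJ)/def2-SVP in the gas phase, came out 8.3 kcal/mol too large. Across the pair, the barrier in electronic energy above the separated molecules at ωB97M-V/def2-TZVP//B3LYP-D3(BJ)/def2-SVP in the gas phase of the chloro member lies 4.3 kcal/mol above that of the methoxy member. For comparison, the barrier in electronic energy above the separated molecules at B3LYP-D3(BJ)/def2-SVP in the gas phase for the methoxy member, 12.2 kcal/mol, is lower than that for the chloro member, 17.5 kcal/mol.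

What do the two saddle points look like? For these structures, bond orders are Wiberg bond orders in the IAO basis and charges are IAO charges, at B3LYP-D3(BJ)/def2-SVP. The varied group stands on C1. The bond to ask about at the saddle point is C1-C3. C1-C3 at the transition state of the methoxy member, 1.79 Å, is shorter than that bond at the transition state of the chloro member, 1.86 Å. At the neighbouring carbon the bond in question is C9-C2, and C9-C2 at the transition state of the chloro member, 2.86 Å, is shorter than that bond at the transition state of the methoxy member, 2.94 Å. Each member's own pair of bonds can then be read side by side: at the transition state of the methoxy member, C9-C2 is less advanced than C1-C3, and at the transition state of the chloro member, C9-C2 is less advanced than C1-C3. On the position along the path, the transition state is early in both members. At the end of the step, the reaction energy in electronic energy between the separate, relaxed molecules of the two sides at ωB97M-V/def2-TZVP//B3LYP-D3(BJ)/def2-SVP in the gas phase for the chloro member, -34.2 kcal/mol, is higher than that for the methoxy member, -37.4 kcal/mol.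

The charges on the four ring carbons remain, beginning with the atom that bears the varied group. The charge on C1 at the transition state of the chloro member, -0.26 e, is more negative than that at the transition state of the methoxy member, -0.02 e. At the terminal carbon of the second ketene, the charge on C2 at the transition state of the methoxy member, -0.15 e, and that at the transition state of the chloro member, -0.16 e, are about the same. At its central carbon, the charge on C3 at the transition state of the methoxy member, 0.27 e, is more negative than that at the transition state of the chloro member, 0.30 e. The charge on C9 at the transition state of the chloro member, 0.48 e, is more positive than that at the transition state of the methoxy member, 0.44 e. Does the charge on C9 go along with the barrier here?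

In this pair the lower barrier in electronic energy above the separated molecules at ωB97M-V/def2-TZVP//B3LYP-D3(BJ)/def2-SVP in the gas phase goes with the less positive charge on C9 at the transition state.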